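The bonds to make and break carry their atom labels in this drawing: `CC[C:2]#[N+:5][N-:4]C.c1ccc([C:3]#[CH:9])nc1>>CC[c:2]1[n:5][n:4](C)[cH:9][c:3]1-c1ccccn1`. The step drawn here, read from left to right, is a 1,3-dipolar cycloaddition of a nitrile imine to an alkyne. C2-C3 and N4-C9 are the two new bonds on the product side, and each joins an end of the nitrile imine to an end of the alkyne. C2 carries an ethyl group, and C3 carries a pyridine ring, attached through the ring carbon next to the ring nitrogen. N4 carries a methyl group, and C9 carries a hydrogen. No bond is drawn as breaking outright. Gone from the left side are two triple bonds, C2-N5 and C3-C9; both atom pairs stay bonded, as ring bonds of the product. The nitrile imine is drawn with a formal positive charge on N5 and a formal negative charge on N4, and the product has neither charge. The left side holds two molecules: the nitrile imine, an open chain, and an ethynylpyridine. The right side holds one molecule, a pyrazole, which is a five-membered ring with two neighbouring nitrogens and a pyridine ring as a substituent. Geometries, harmonic frequencies and energies are all computed at B3LYP-D3(BJ)/def2-SVP in the gas phase; the class is one in which two molecules become one; the two reaction energies told here are taken between the separate, relaxed molecules of the two sides, as the product side's energy less the reactant side's. In electronic energy the reaction energy is -115.6 kcal/mol, with zero-point energy -109.6 kcal/mol: this step's correction comes to +6.0 kcal/mol. Every vibration keeps some energy even at absolute zero, its zero-point energy; two molecules end as one, so free motion has turned into further vibrations, and the product side holds more zero-point energy. Across all classes, over 22,029 computed steps in which two molecules become one (none larger than 28 non-hydrogen atoms), +4.5 kcal/mol is the median correction, and from +3.4 kcal/mol to +5.6 kcal/mol lie four in five; for a similar step of a class not counted here: add 4.5 kcal/mol to its electronic reaction energy; margin 1.1 kcal/mol. That margin comes from the classes counted, most of them cycloadditions, and holds less often outside them. Narrowed to this class (384 counted steps) the median correction is +5.8 kcal/mol and four in five fall between +5.3 kcal/mol and +7.0 kcal/mol; the step told here stands inside that range. The class's rule gives a further step's reaction energy with zero-point energy as its electronic reaction energy plus 5.8 kcal/mol, give or take 1.2 kcal/mol, as far as that range reaches from the median; the two margins come from how far the corrections scatter; the error of the level itself is in neither. Here the rule by the count of molecules yields -111.1 kcal/mol and the calculation -109.6 kcal/mol: a gap of 1.5 kcal/mol, outside that rule's margin of 1.1 kcal/mol. With the class known, -115.6 kcal/mol plus 5.8 kcal/mol comes to -109.8 kcal/mol, which leaves 0.2 kcal/mol to the computed -109.6 kcal/mol, inside the class's margin of 1.2 kcal/mol; the nearer estimate is the class's.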